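Student: How do I think through this step from the drawn structures alone?

Tutor: Begin with the drawing: `C(c1cc(Cl)cc(c1O)Cl)(=O)N(C[CH:1]=[CH2:6])c1c(Br)cc(Oc2ccc(Cl)cc2)c[c:8]1>>c1c(ccc(Oc2cc(c3N(C[C@@H:1]([c:8]3c2)[CH2:6])C(c2cc(cc(c2O)Cl)Cl)=O)Br)c1)Cl`. C8 is the ring carbon that carries the radical. It stands next to the ring carbon bearing the nitrogen, and the other neighbour of that nitrogen-bearing carbon holds a bromine. The nitrogen carries two further groups. One is an amide carbonyl attached to a ring with two chlorines and a hydroxy group. The other is a methylene joined to C1, and C1 is double-bonded to the terminal carbon C6. A chlorophenoxy group also sits on the ring that holds C8.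

The drawing shows an attack of an aryl radical on an allyl group that makes a five-membered ring. As drawn, C1-C8 forms, and C8 bonds to the inner alkene carbon. C6-C1 drops to a single bond, and C6 stands outside the new ring as a methylene end carrying the radical.

So what is open? How far apart are C1 and C8 at the transition state, and how far has C6-C1 stretched there? The computation shows C6-C1 of length 1.32 Å at the start of the path. Next to it stand a C1-C8 distance of 2.27 Å at the saddle point and a C6-C1 distance of 1.35 Å at the saddle point. The optimised product has C1-C8 at 1.52 Å at the product end and a C6-C1 distance of 1.48 Å at the product end.

How high is the climb to that transition state, and where does the step finish? The neural network potential OrbMol v2 provided both geometries and energies. For this question, numbers mean gas-phase free energy (low modes after Grimme, 298 K, 1 atm), measured from the minimum on the reactant side. The computation returns a barrier of 4.5 kcal/mol. For the step as a whole it finds a reaction energy of -30.4 kcal/mol, from one end of the path to the other. The path began from a single starting conformer. The potential imitates ωB97M-V in def2-TZVPD.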